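I start with what the forecaster had in front of it. It saw the two structures, `[C-]#[N+]C(O)CO` and `N#CC(O)CO`, the list of bonds that change, the level, the medium and the questions. It saw no energy, no length, no bond order. I put myself in the same seat.

I read the drawing. In labelled form the step is `OC[CH:8](O)[N+:7]#[C-:2]>>OC[CH:8](O)[C:2]#[N:7]`. C8 is the carbon that bears a hydroxyl group and a hydroxymethyl group. In the reactant it hangs on N7, the nitrogen of the isocyanide group. In the product it hangs on C2, the carbon of the cyano group. C8-N7 breaks. C8-C2 forms. The triple bond between N7 and C2 is drawn the same on both sides. The reacting atoms are three, and at the saddle point they make a ring of three atoms.

Now the forecast. The forecaster pictured C8 sliding across the triple bond from one end to the other. It reasoned that C8 would sit over the middle of the triple bond and be partly bonded to both ends. From this the forecaster concluded that the transition state should be central. It expected both partial bonds to be stretched beyond ordinary single bonds and close to each other in length, and it expected the forming bond to be the slightly longer one. On the barrier, the forecaster argued that the triple bond would have to bend and that C8 would have to pass through a bridged arrangement. The forecaster thought that the hydroxyl oxygen on C8 could feed electrons toward a developing positive character there, and it expected this to take something off the barrier. The forecaster assumed that the hydroxymethyl group would stay a spectator.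

I commit to that picture and turn to the calculation. Geometry comes before anything else. I take the bond that has to let go. The optimised reactant has a C8-N7 distance of 1.44 Å at the reactant end of the path. The saddle point shows a C8-N7 distance of 2.17 Å at the transition state. On this length, the forecast of 1.80 Å for C8-N7 was 0.37 Å too short.

Next, the new bond. The same structure has a C8-C2 distance of 2.13 Å. The forecast of 1.85 Å for C8-C2 was 0.28 Å too short. For reference, the finished nitrile has a C8-C2 distance of 1.48 Å at the product end of the path.

Is this really one saddle point on one path? The frequency analysis finds a single imaginary frequency of 302i cm-1, and the path has a single stage. I look at what moves in that mode: of the stretching of the two forming and breaking bonds in the imaginary mode, C8-N7 makes up 60%.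

How far has each bond come? I need a convention here: by bond order is meant the Wiberg bond order in the IAO basis, by charge the IAO charge, at B3LYP-D3(BJ)/def2-SVP. The ring of three atoms carries a bond order of 0.27 for C8-N7 at the transition state and a bond order of 0.31 for C8-C2. In terms of progress, C8-N7 stands at 74% of its change in bond order, and C8-C2 stands at 29% of its change in bond order. I note the sequence too: along the path C8-N7 changes before C8-C2. Then the mean of the pair: the two forming and breaking bonds have made 51% of their change in bond order on average at the transition state. Where the saddle point lies along the way: the blind forecast that the transition state would be central holds: the transition state is central.

A glance at the migrating carbon. C8 carries a charge of 0.18 e on C8 at the reactant end of the path and a charge of 0.23 e on C8 at the transition state.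

Only the energies are left. Another convention before I quote any: the level is ωB97M-V/def2-TZVP//B3LYP-D3(BJ)/def2-SVP in the gas phase and the energies are given in electronic energy, unless something else is named; a barrier is counted from the minimum at the reactant end of the path. I take the two ends of the path and find a reaction energy in electronic energy between the minima at the two ends of the path at ωB97M-V/def2-TZVP//B3LYP-D3(BJ)/def2-SVP in the gas phase that comes to -15.1 kcal/mol. Then the climb to the ring of three atoms, which comes out as a 34.6 kcal/mol barrier in electronic energy above the minimum at the reactant end of the path at ωB97M-V/def2-TZVP//B3LYP-D3(BJ)/def2-SVP in the gas phase. As for the height, the blind forecast of 36.0 kcal/mol for the barrier in electronic energy above the minimum at the reactant end of the path at ωB97M-V/def2-TZVP//B3LYP-D3(BJ)/def2-SVP in the gas phase was 1.4 kcal/mol too high, which counts as a hit.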